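Start with what the drawing alone can vouch for. The dipole is `COC(=O)C[N+:8](=[CH2:3])[O-:1]`: N8 carries O1, a doubly bonded C3 with two hydrogens and nothing else, and a methylene that leads on to the ester group. The alkene is `C[CH:2]=[CH2:4]`, whose double bond joins C2, the carbon bearing the methyl, to C4, a bare methylene end. So each end of the dipole may meet either alkene carbon.

What exactly has to be decided? One sense of addition is drawn as `COC(=O)C[N+:8](=[CH2:3])[O-:1].C[CH:2]=[CH2:4]>>COC(=O)C[N:8]1[CH2:3][C@H:2](C)[CH2:4][O:1]1`: C3-C2 forms and O1-C4 forms. The other is drawn as `COC(=O)C[N+:8](=[CH2:3])[O-:1].C[CH:2]=[CH2:4]>>COC(=O)C[N:8]1[CH2:3][CH2:4][C@@H:2](C)[O:1]1`: C3-C4 forms and O1-C2 forms. Either way the product holds a ring of five atoms, N8, O1 and three carbons. In both senses C3-N8 drops to a single bond and C2-C4 drops to a single bond. Each sense comes in two shapes, endo and exo, named for the methyl, and the drawn products of a pair are mirror images, though each path gives both enantiomers: `COC(=O)CN1C[C@H](C)CO1` beside `COC(=O)CN1C[C@@H](C)CO1`, and `COC(=O)CN1CC[C@@H](C)O1` beside `COC(=O)CN1CC[C@H](C)O1`. That makes four paths from one pair of molecules: exo and endo with the substituted carbon at carbon, endo and exo with the substituted carbon at oxygen.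

The drawing leaves the order of the four barriers open. The forecaster reasoned that O1 would be the nucleophilic end of the dipole. The forecaster reasoned that C2 would carry partial positive charge better than C4. It expected that joining O1 to C2 and C3 to C4 would suit the polarization of the two components. The forecaster thought that a carbon-carbon bond at C2 would fight the charge distribution, and it expected those paths to have the higher barriers. The forecaster judged that the choice of shape would hang on the contact of the methyl with the ester-bearing methylene on N8. It expected exo to lie below endo in both senses.

For the energies, energies are given in electronic energy at ωB97M-V/def2-TZVP//B3LYP-D3(BJ)/def2-SVP in the gas phase and a barrier is counted from the separated molecules, unless something else is named. The blind forecast that the barriers would rise in the order the exo substituted carbon at oxygen path, the endo substituted carbon at oxygen path, the exo substituted carbon at carbon path and the endo substituted carbon at carbon path holds as far as the calculation tells them apart: in rising order of the barrier in electronic energy above the separated molecules at ωB97M-V/def2-TZVP//B3LYP-D3(BJ)/def2-SVP in the gas phase: the exo substituted carbon at oxygen path, 10.3 kcal/mol; the endo substituted carbon at oxygen path, 12.1 kcal/mol; the exo substituted carbon at carbon path, 13.6 kcal/mol, and the endo substituted carbon at carbon path, 14.2 kcal/mol, about the same.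

Each barrier belongs to a geometry. How far apart do the reacting atoms stand at each saddle point? The optimised structures have C3-C2 at 2.17 Å and O1-C4 at 2.15 Å at the transition state of the exo substituted carbon at carbon path, and C3-C2 at 2.14 Å and O1-C4 at 2.17 Å at the transition state of the endo substituted carbon at carbon path. On the oxygen side the calculation finds C3-C4 at 2.19 Å and O1-C2 at 2.19 Å at the transition state of the endo substituted carbon at oxygen path, and C3-C4 at 2.19 Å and O1-C2 at 2.21 Å at the transition state of the exo substituted carbon at oxygen path.

Then the bonding itself: bond orders are Wiberg bond orders in the IAO basis, at B3LYP-D3(BJ)/def2-SVP. C3-C2 stands at 40% of its change in bond order at the transition state of the exo substituted carbon at carbon path, and O1-C4 stands at 35% of its change in bond order. For the endo counterpart, C3-C2 stands at 41% of its change in bond order at the transition state of the endo substituted carbon at carbon path, and O1-C4 stands at 35% of its change in bond order. On the oxygen side, C3-C4 stands at 39% of its change in bond order at the transition state of the endo substituted carbon at oxygen path, and O1-C2 stands at 33% of its change in bond order. For the exo counterpart, C3-C4 stands at 38% of its change in bond order at the transition state of the exo substituted carbon at oxygen path, and O1-C2 stands at 32% of its change in bond order. Does this place the saddle points nearer the reactants or nearer the products? The transition state is early in all four paths.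

What of the pair with the substituted carbon at oxygen? The exo substituted carbon at oxygen path is favoured over the endo substituted carbon at oxygen path, of the paths computed, and the barrier in electronic energy above the separated molecules at ωB97M-V/def2-TZVP//B3LYP-D3(BJ)/def2-SVP in the gas phase of the exo substituted carbon at oxygen path lies 1.8 kcal/mol below that of the endo substituted carbon at oxygen path. And the two paths with the substituted carbon at carbon? The barrier in electronic energy above the separated molecules at ωB97M-V/def2-TZVP//B3LYP-D3(BJ)/def2-SVP in the gas phase of the exo substituted carbon at oxygen path lies 3.3 kcal/mol below that of the exo substituted carbon at carbon path, and the barrier in electronic energy above the separated molecules at ωB97M-V/def2-TZVP//B3LYP-D3(BJ)/def2-SVP in the gas phase of the exo substituted carbon at oxygen path lies 3.9 kcal/mol below that of the endo substituted carbon at carbon path.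

One question remains, on the products. For these, in rising order of the reaction energy in electronic energy between the separate, relaxed molecules of the two sides at ωB97M-V/def2-TZVP//B3LYP-D3(BJ)/def2-SVP in the gas phase: the endo substituted carbon at oxygen path, -38.3 kcal/mol, and the exo substituted carbon at oxygen path, -38.3 kcal/mol, about the same; the endo substituted carbon at carbon path, -35.2 kcal/mol, and the exo substituted carbon at carbon path, -35.1 kcal/mol, about the same. The small gap between the mirror-image products of the latter pair can only come from the conformers computed. Does the reaction energy go along with the barrier here? Among the four paths, in every pair that differs in both, the lower barrier in electronic energy above the separated molecules at ωB97M-V/def2-TZVP//B3LYP-D3(BJ)/def2-SVP in the gas phase goes with the lower reaction energy between the separate, relaxed molecules of the two sides; in one further pair the barrier differs though the reaction energy does not.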